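`C=[C:6]=[CH:8][CH2:3]C.O=[C:4]=[NH:2]>>C=[C:6]([C:4](=O)[NH2:2])/[CH:8]=[CH:3]\C`

As drawn, an allene with an ethyl group on one end meets isocyanic acid, and a dienyl amide comes out. Two bonds form, C4-C6 and N2-H3, and one bond, C3-H3, breaks. The reacting atoms make a ring of six atoms at the transition state.

For the allene and the isocyanic acid, where the path begins, the two partners lie side by side in one complex.

The IAO charges on the named atoms, at B3LYP-D3(BJ)/def2-SVP, in e, each at the reactant end of the path, at the transition state and at the product end: C6 0.01, -0.07, -0.06; C8 -0.18, -0.02, -0.17; C3 -0.22, -0.25, -0.12; H3 0.13, 0.23, 0.27; N2 -0.47, -0.51, -0.48; C4 0.52, 0.44, 0.42.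

C8 is the allene carbon that bears one hydrogen; on one side it has the central allene carbon C6, on the other the methylene carbon C3 of the ethyl group. For this atom, of the three places it is at the transition state that C8 is most positive: by 0.16 e against the reactant end of the path, by 0.15 e against the product end.

The Wiberg bond orders (IAO basis, at B3LYP-D3(BJ)/def2-SVP) of the bonds that change, again at the reactant end of the path, the transition state and the product end: C4-C6 0.00, 0.42, 0.96; N2-H3 0.00, 0.28, 0.90; C3-H3 0.93, 0.56, 0.00; C6-C8 1.92, 1.45, 1.05; C8-C3 1.01, 1.24, 1.87; C4-N2 1.99, 1.65, 1.21.

A synchronicity of 1 would mean that the bonds that form or break (C4-C6, N2-H3 and C3-H3) have all gone through the same share of their change in bond order at the transition state; it is 0.91, and the bonds that only change their order are not counted in it.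

In the drawing C8 holds a double bond on one side and a single bond on the other, and in the amide the two have changed places.

Reactant end of the path, transition state, product end: in that order, the sum of the Wiberg orders of the changing bonds that end at one atom: C8 (C6-C8 and C8-C3): 2.93, 2.69, 2.92, the transition state's the lowest of the three.

Of every 100 labelled carbon and hydrogen atoms, in the steps computed for this set as this one was, that have two or more changing bonds and are more positive at the transition state than at either end of the path, the sum of these bonds' orders is lowest at the transition state, by 0.10 or more against both ends, in 84, neither lowest nor highest by that much in 15, and highest in 1; C8 is one of the 84 with the lowest sum at the transition state.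

For the transfer of H3 to nitrogen and the joining of the isocyanate carbon to the allene, the calculation gives a barrier in electronic energy above the separated molecules at ωB97M-V/def2-TZVP//B3LYP-D3(BJ)/def2-SVP in the gas phase that comes to 40.6 kcal/mol.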